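`[CH2:9]=[CH2:6].C=C(C)[C:8](C)([OH:7])[NH:3]C`

Notes to self, for the ketone-forming step. C8 is the busy carbon in `C=C(C)[C:8](C)([OH:7])[NH:3]C`: it carries a methyl group, an isopropenyl group, the hydroxyl oxygen O7 with its hydrogen H7, and the methylamino nitrogen N3. The other molecule, `[CH2:9]=[CH2:6]`, is bare, just the two methylene ends C6 and C9. Reading across to `C=C(C)[C:8](C)=[O:7]` and `[CH3:9][CH2:6][NH:3]C`: N3-C8 breaks and H7-O7 breaks, while C6-N3 forms and C9-H7 forms. C8-O7 rises to a double bond and C6-C9 drops to a single bond. So this step hands the methylamino group and the hydrogen across to the two ends of the double bond, and the ketone stays behind. At the saddle point the reacting atoms form a ring of six atoms: C6, N3, C8, O7, H7 and C9.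

That saddle point and the minima on both sides were optimised at B3LYP-D3(BJ)/def2-SVP in gas phase, and every other level here is a single point on those geometries. Open for me: how high is the barrier at the geometry's own level, what does each other level give, and by how much does each differ?

Convention for these notes: barriers are counted from the separated molecules; unless something else is named they are given in electronic energy, in the gas phase, at B3LYP-D3(BJ)/def2-SVP. For this step the calculation has a barrier of 28.6 kcal/mol in electronic energy above the separated molecules at B3LYP-D3(BJ)/def2-SVP in the gas phase. The two sides of the step are separated by a reaction energy of -18.4 kcal/mol in electronic energy between the separate, relaxed molecules of the two sides at B3LYP-D3(BJ)/def2-SVP in the gas phase.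

Next, the single points, taking first the level that shares its basis set with the geometry's own level. What does it give? Here the calculation gives a barrier of 36.2 kcal/mol in electronic energy above the separated molecules at B3LYP/def2-SVP//B3LYP-D3(BJ)/def2-SVP in the gas phase. Going from B3LYP-D3(BJ)/def2-SVP to B3LYP/def2-SVP//B3LYP-D3(BJ)/def2-SVP, in electronic energy in the gas phase, raises the barrier, counted from the separated molecules, by 7.5 kcal/mol. For the two sides there is a reaction energy of -21.4 kcal/mol in electronic energy between the separate, relaxed molecules of the two sides at B3LYP/def2-SVP//B3LYP-D3(BJ)/def2-SVP in the gas phase.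

Then a level with a different name on both counts, method and basis set. Which barrier comes out there? This single point yields a barrier of 34.3 kcal/mol in electronic energy above the separated molecules at M06-2X/def2-TZVP//B3LYP-D3(BJ)/def2-SVP in the gas phase. Going from B3LYP-D3(BJ)/def2-SVP to M06-2X/def2-TZVP//B3LYP-D3(BJ)/def2-SVP, in electronic energy in the gas phase, raises the barrier, counted from the separated molecules, by 5.6 kcal/mol. The two sides now stand apart by a reaction energy of -14.7 kcal/mol in electronic energy between the separate, relaxed molecules of the two sides at M06-2X/def2-TZVP//B3LYP-D3(BJ)/def2-SVP in the gas phase.

Last, a level on the same basis set as the one before. How high is the barrier there? For the saddle point we get a barrier of 34.6 kcal/mol in electronic energy above the separated molecules at ωB97M-V/def2-TZVP//B3LYP-D3(BJ)/def2-SVP in the gas phase. Between the two sides of the step comes a reaction energy of -15.5 kcal/mol in electronic energy between the separate, relaxed molecules of the two sides at ωB97M-V/def2-TZVP//B3LYP-D3(BJ)/def2-SVP in the gas phase. Going from B3LYP-D3(BJ)/def2-SVP to ωB97M-V/def2-TZVP//B3LYP-D3(BJ)/def2-SVP, in electronic energy in the gas phase, raises the barrier, counted from the separated molecules, by 5.9 kcal/mol.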